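`CC[C@@:3]1(C2CC2)[CH2:8][C:2](=O)[O:7]1>>CC[C:3](C1CC1)=[CH2:8].O=[C:2]=[O:7]`

`CC[C@@:3]1(c2cc(F)cc(F)c2)[CH2:8][C:2](=O)[O:7]1>>CC[C:3](c1cc(F)cc(F)c1)=[CH2:8].O=[C:2]=[O:7]`

Each of the two reactions drawn here, read from left to right, is a loss of carbon dioxide from a beta-lactone ([2+2] cycloreversion to an alkene).

Common to the cyclopropyl member and the 3,5-difluorophenyl member is the beta-lactone core, a four-membered cyclic ester. Its ring runs from C3 through the methylene carbon C8 to the carbonyl carbon C2, then through the ring oxygen O7 and back to C3. C2 also carries the carbonyl oxygen, which stands outside the ring. C3 is a stereocentre as drawn, bonded to C8, to O7, to an ethyl group and to the one group that varies.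

In both reactions, C8-C2 and C3-O7 break, and no bond forms between atoms that are unconnected in the reactant. C8-C3 rises to a double bond, and O7-C2 rises to a double bond.

The changed group sits directly on C3, a reacting atom that loses its bond to O7. In the cyclopropyl member it is a three-membered carbon ring, attached through one of its carbons. In the 3,5-difluorophenyl member it is a benzene ring attached through one carbon, with a fluorine on each of the two positions meta to that attachment.

C2, O7 and the carbonyl oxygen leave as carbon dioxide, the same product in both reactions. The other product is an alkene with a terminal methylene at C8, and its C3 bears the ethyl group and the group that varies.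

A gap is called only where it is larger than 1.0 kcal/mol; all barriers here are electronic energies in the gas phase; the two barriers have one kind of zero: the reactant at its lowest located minimum; the geometries come from B3LYP-D3(BJ)/def2-SVP for both levels.

The cyclopropyl member's barrier stands at 31.4 kcal/mol and the 3,5-difluorophenyl member's at 34.0 kcal/mol at B3LYP-D3(BJ)/def2-SVP: the two lie 2.6 kcal/mol apart, and the cyclopropyl member has the lower barrier.

At B3LYP-D3(BJ)/def2-TZVP the barrier is 26.7 kcal/mol for the cyclopropyl member and 30.1 kcal/mol for the 3,5-difluorophenyl member; the gap is 3.4 kcal/mol, and the lower barrier is the cyclopropyl member's.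

The change from B3LYP-D3(BJ)/def2-SVP to B3LYP-D3(BJ)/def2-TZVP moves the cyclopropyl member's barrier by -4.7 kcal/mol and the 3,5-difluorophenyl member's by -3.9 kcal/mol; the gap between the two, counted as the 3,5-difluorophenyl member's barrier less the cyclopropyl member's, changes from +2.6 kcal/mol to +3.4 kcal/mol, by 0.8 kcal/mol.

Over 196 counted pairs, made of 106 reactions of this class, a gap moves by 0.5 kcal/mol in the median where a barrier moves by 3.4 kcal/mol (sizes alone), and by 1.0 kcal/mol or less in eight pairs of ten; the order that is called at B3LYP-D3(BJ)/def2-SVP, in 151 pairs, stands at B3LYP-D3(BJ)/def2-TZVP in 140, is turned round in none and is too close to call in 11; this pair is one of those counted.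

If a further pair of this class is in question, carry the gap over from B3LYP-D3(BJ)/def2-SVP to B3LYP-D3(BJ)/def2-TZVP unchanged and allow 1.0 kcal/mol, which covers eight cases of ten; the barriers themselves move at least twice as far: 3.4 kcal/mol in the median against 0.5 kcal/mol; how true either level is lies outside these numbers.

The gap of this pair moves by 0.8 kcal/mol, which lies within the 1.0 kcal/mol of eight in ten; the order of the two holds, with the cyclopropyl member the lower at B3LYP-D3(BJ)/def2-SVP as at B3LYP-D3(BJ)/def2-TZVP.

How often such an estimate holds was counted on some computed cases of the class; for further cases it may hold less often.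

On the same geometries the more reliable ωB97M-V/def2-TZVP gives barriers of 35.6 kcal/mol for the cyclopropyl member and 40.2 kcal/mol for the 3,5-difluorophenyl member.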